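Seeing `C[C@H]1C[O:1][C@@H:4]([CH3:2])[O:7]1` go to `C[C@H]1C[O+:1]=[C-:4][O:7]1` and `[CH4:2]`, the forecaster thought at once of a carbon that gives up both of its substituents outside the ring in one event. As drawn, C4 sits in a five-membered ring between the two oxygens O1 and O7 and carries a hydrogen, H4, and a methyl carbon, C2. In this step C4-C2 breaks, C4-H4 breaks and C2-H4 forms, so methane leaves and C4 keeps only its two ring oxygens as neighbours. H4, C4 and C2 are the three atoms between which these bonds change.

The forecaster reasoned that such an elimination should be costly, since two bonds to carbon would be given up while a single bond to hydrogen would be made. It reasoned further that the hydrogen would have to pass through an arrangement in which it would be only weakly bound to either carbon. The forecaster argued that the lone pairs of the two oxygens would support the divalent carbon left behind, and that the ring would keep them well placed to do so. The barrier was therefore expected to be reduced by this support but still to remain very high. The methyl group on the ring carbon was expected to be a spectator. The forecaster assumed that the reaction would cost much energy overall, and it reasoned that the transition state should therefore look like the products. The bond from C4 to the methyl carbon should then be stretched well beyond a single bond, and the bond from C4 to the hydrogen should be clearly lengthened. The forecaster concluded that the transition state would be late.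

The geometry comes before the energy. At its starting minimum the optimised structure has C4-C2 measuring 1.51 Å at the reactant end of the path and C4-H4 measuring 1.11 Å. The bond to the methyl carbon is taken up next: the saddle point shows C4-C2 measuring 2.29 Å at the transition state. For this distance, the forecast of 2.20 Å for C4-C2 is 0.09 Å shorter than the calculated value and counts as a hit. The bond from C4 to its hydrogen is the other one that must be given up, and the same structure has C4-H4 measuring 1.14 Å. The forecast of 1.40 Å for C4-H4 is 0.26 Å longer than the calculated value. The new contact between the hydrogen and the methyl carbon appears as C2-H4 measuring 1.64 Å, to be set beside C2-H4 measuring 1.10 Å at the product end of the path.

How much of the climb does this geometry cost? For the energies, what follows is electronic energy at M06-2X/def2-TZVP on geometries from B3LYP-D3(BJ)/def2-SVP in the gas phase wherever nothing else is named, with each barrier counted from the minimum at the reactant end of the path. The calculation gives a barrier in electronic energy above the minimum at the reactant end of the path at M06-2X/def2-TZVP//B3LYP-D3(BJ)/def2-SVP in the gas phase that comes to 86.1 kcal/mol. The blind forecast of 80.0 kcal/mol for the barrier in electronic energy above the minimum at the reactant end of the path at M06-2X/def2-TZVP//B3LYP-D3(BJ)/def2-SVP in the gas phase lies 6.1 kcal/mol under the calculated value. Across the whole step the calculated path has a 38.1 kcal/mol reaction energy in electronic energy between the minima at the two ends of the path at M06-2X/def2-TZVP//B3LYP-D3(BJ)/def2-SVP in the gas phase.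

What remains is how far each bond has come at the saddle point. Here charges are IAO charges and bond orders are Wiberg bond orders in the IAO basis, at B3LYP-D3(BJ)/def2-SVP. The two oxygens flanking C4 show a bond order of 1.13 for O1-C4 at the transition state and a bond order of 1.13 for C4-O7. Among the three bonds that form or break, C4-C2 stands at 42% of its change in bond order, while C4-H4 stands at 19% of its change in bond order and C2-H4 stands at 18% of its change in bond order. In the calculation the path runs in one stage, and on average the three forming and breaking bonds stand at 26% of their change in bond order at the transition state. On the place of the saddle point along the path, the blind forecast that the transition state would be late does not hold: this is an early transition state.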